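Which bonds change in the step `c1ccc([N+:1](=[CH2:5])[O-:8])cc1.NC(=O)[CH:9]=[CH2:7]>>NC(=O)[C@H:9]1[O:8][N:1](c2ccccc2)[CH2:5][CH2:7]1`, what does each reacting atom carry, and what does the calculation give for its barrier? The phenyl ring sits on N1, which bears the formal positive charge; N1 also holds the methylene end C5 through a double bond and O8, which bears the formal negative charge, through a single bond. In the second molecule, acrylamide, the primary amide group sits on C9, which carries one hydrogen, and C9 is double-bonded to C7, a methylene end with no substituent. As drawn, from left to right, this step is a 1,3-dipolar cycloaddition of a nitrone to an alkene. The nitrone brings three reacting atoms, C5, N1 and O8, and acrylamide brings two, C7 and C9. Two bonds form: C5-C7 joins the methylene carbon of the nitrone to the methylene end of the alkene, and O8-C9 joins the oxygen to the carbon that bears the amide group. C5-N1 drops to a single bond, and C7-C9 drops to a single bond. N1-O8 is drawn as a single bond on both sides of the arrow. The phenyl ring and the amide group take no part in these bond changes as drawn. At the saddle point the reacting atoms form a ring of five atoms, and the transition state is endo, with the amide carbonyl group s-cis to the reacting C7-C9 double bond. The product is a neutral saturated ring of five atoms with its oxygen and nitrogen adjacent; N1 bears the phenyl ring, and C9, now a stereocentre, bears the amide group, its hydrogen, O8 and C7. Barriers from the complex of the two partners, in electronic energy, in the gas phase, on geometries optimised at B3LYP-D3(BJ)/def2-SVP. The two molecules first bind to a complex that lies 8.5 kcal/mol below them at B3LYP/def2-SVP; from the separated molecules the saddle point stands at 6.7 kcal/mol: the barriers here count from the complex, where the climb starts. The depth of the complex is no sharp number here: in a double-zeta basis close partners borrow each other's basis functions, and that lowers both the complex and the transition state by a few kcal/mol against the separated molecules. Between B3LYP/def2-SVP and B3LYP-D3(BJ)/def2-SVP this step's barrier moves by -4.3 kcal/mol: from 15.2 kcal/mol to 10.9 kcal/mol. Among the 386 steps of its class computed alike the median move is -2.1 kcal/mol; between -3.4 kcal/mol and -1.1 kcal/mol lie eight of ten: this step lies under the lower end of that span. Add the class's median to a barrier at B3LYP/def2-SVP: in eight of ten or more of these steps the sum lay within 1.3 kcal/mol of the barrier at B3LYP-D3(BJ)/def2-SVP; on a next step of the class allow for as much. On this step itself 15.2 kcal/mol with the median added gives 13.1 kcal/mol, 2.2 kcal/mol from the 10.9 kcal/mol at B3LYP-D3(BJ)/def2-SVP: outside that allowance; without the median added the miss is 4.3 kcal/mol; this step is itself among the 386 steps counted.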